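`C[c:2]1[n:4][n:9](-c2ccc([N+](=O)[O-])cc2)[c:1](=O)[o:7]1`

The reactant is a five-membered ring of C2, N4, N9, C1 and O7. A methyl group sits on C2, the ring carbon between N4 and O7. A phenyl ring carrying a nitro group sits on N9, the ring nitrogen between N4 and C1. N4 bears no substituent. C1 lies between N9 and O7 and carries a carbonyl oxygen outside the ring, so two oxygen atoms are attached to this one carbon.

As drawn, the step is `C[c:2]1[n:4][n:9](-c2ccc([N+](=O)[O-])cc2)[c:1](=O)[o:7]1>>C[C:2]#[N+:4][N-:9]c1ccc([N+](=O)[O-])cc1.O=[C:1]=[O:7]`.

As drawn, from left to right, this step is a loss of carbon dioxide from a 1,3,4-oxadiazol-2(3H)-one to a nitrile imine.

Two ring bonds break, C2-O7 and N9-C1. One fragment keeps C1, O7 and the carbonyl oxygen, and that fragment is carbon dioxide. The other keeps C2 with its methyl group, then N4, then N9 with its phenyl ring, a chain with a positive formal charge drawn on N4 and a negative one on N9. C1-O7 rises to a double bond. C2-N4 is drawn as a triple bond in the chain. Neither the methyl group nor the phenyl ring is attached by a bond that breaks. What stays open is how high the path climbs and where on it the transition state stands.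

Energies and bond orders enter from here on. The level is B3LYP-D3(BJ)/def2-SVP in the gas phase and the energies are given in electronic energy, unless something else is named; a barrier is counted from the minimum at the reactant end of the path. By bond order is meant the Wiberg bond order in the IAO basis. The bonds to look at are C2-O7 and N9-C1. At 23% of the stretch of the path in which the bonds change the electronic energy at B3LYP-D3(BJ)/def2-SVP in the gas phase is 34.3 kcal/mol above the minimum at the reactant end of the path, with C2-O7 at 1.81 Å (bond order 0.66), N9-C1 at 1.53 Å (0.89).

Where does the transition state lie? The transition state lies at 55% of the stretch of the path in which the bonds change.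

How high does the transition state stand? The calculation finds a barrier of 52.9 kcal/mol in electronic energy above the minimum at the reactant end of the path at B3LYP-D3(BJ)/def2-SVP in the gas phase, and next to it stands a barrier of 58.7 kcal/mol in electronic energy above the minimum at the reactant end of the path at ωB97M-V/def2-TZVP//B3LYP-D3(BJ)/def2-SVP in the gas phase.

What lengths and bond orders do C2-O7 and N9-C1 have at that point? At 55% of the stretch of the path in which the bonds change the electronic energy at B3LYP-D3(BJ)/def2-SVP in the gas phase is 52.9 kcal/mol above the minimum at the reactant end of the path, with C2-O7 at 2.25 Å (bond order 0.17), N9-C1 at 1.80 Å (0.50).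

How far have the bond changes come at the transition state? Judged by how far the bond changes have come at the transition state, 70% on average (under 40% early, over 60% late), the transition state is late; the per cent of the stretch says where it lies on the way, which is another measure. Along the path the bonds change in one stage.

Now the same two bonds once more, C2-O7 and N9-C1. At 74% of the stretch of the path in which the bonds change the electronic energy at B3LYP-D3(BJ)/def2-SVP in the gas phase is 49.8 kcal/mol above the minimum at the reactant end of the path, with C2-O7 at 2.46 Å (bond order 0.05), N9-C1 at 1.99 Å (0.29).

The point at 74% of that stretch is not the path's end: its energy stands 14.1 kcal/mol above the minimum at the product end of the path. The calculation gives a reaction energy of 35.7 kcal/mol in electronic energy between the minima at the two ends of the path at B3LYP-D3(BJ)/def2-SVP in the gas phase.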